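`[H]/N=C(/C[CH:4]=[CH2:9])[C:5](N)([OH:2])[OH:3]`

Four bonds have to be dealt with in this step. C9-H3 forms and C4-O2 forms, while O3-H3 breaks and C5-O2 breaks. The starting molecule `[H]/N=C(/C[CH:4]=[CH2:9])[C:5](N)([OH:2])[OH:3]` carries two hydroxyl groups and an amino group on C5, and a terminal alkene, C4 and C9, sits one methylene group beyond the imine carbon. In the product `[H]/N=C(/C[CH:4]([OH:2])[CH3:9])[C:5](N)=[O:3]` the hydroxyl oxygen O2 stands on C4, H3 has turned C9 into a methyl group, C5-O3 rises to a double bond and C4-C9 drops to a single bond. What was a diol carbon is now the carbon of an amide.

What has to be known about the way across? At the saddle point the reacting atoms form a ring of six atoms: C5, O2, C4, C9, H3 and O3. The saddle point and the minima on both sides of it were optimised at B3LYP-D3(BJ)/def2-SVP in the gas phase.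

How high is the barrier there, and what does the step release? A number means nothing until its convention is fixed: unless something else is named, an energy here is an electronic energy at B3LYP-D3(BJ)/def2-SVP in the gas phase, and a barrier is counted from the minimum at the reactant end of the path. For the step as optimised, the calculation finds a barrier of 46.9 kcal/mol in electronic energy above the minimum at the reactant end of the path at B3LYP-D3(BJ)/def2-SVP in the gas phase. Between the two ends it gives a reaction energy of -27.0 kcal/mol in electronic energy between the minima at the two ends of the path at B3LYP-D3(BJ)/def2-SVP in the gas phase.

How much of these values belongs to the level at which they were evaluated? Take the same name without its dispersion term. The single points yield a barrier of 47.7 kcal/mol in electronic energy above the minimum at the reactant end of the path at B3LYP/def2-SVP//B3LYP-D3(BJ)/def2-SVP in the gas phase. Set against the starting value, going from B3LYP-D3(BJ)/def2-SVP to B3LYP/def2-SVP//B3LYP-D3(BJ)/def2-SVP, in electronic energy in the gas phase, moves the barrier, counted from the minimum at the reactant end of the path, by 0.8 kcal/mol, which counts as about the same. The two minima are separated here by a reaction energy of -27.4 kcal/mol in electronic energy between the minima at the two ends of the path at B3LYP/def2-SVP//B3LYP-D3(BJ)/def2-SVP in the gas phase.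

What does the remaining level say of the same structures? Its single points come to a barrier of 55.4 kcal/mol in electronic energy above the minimum at the reactant end of the path at M06-2X/def2-TZVP//B3LYP-D3(BJ)/def2-SVP in the gas phase. The ends of the path show a reaction energy of -21.7 kcal/mol in electronic energy between the minima at the two ends of the path at M06-2X/def2-TZVP//B3LYP-D3(BJ)/def2-SVP in the gas phase. As for the barrier against the level of the geometries, going from B3LYP-D3(BJ)/def2-SVP to M06-2X/def2-TZVP//B3LYP-D3(BJ)/def2-SVP, in electronic energy in the gas phase, raises the barrier, counted from the minimum at the reactant end of the path, by 8.5 kcal/mol.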